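The groups at the reacting atoms can be read from the labelled drawing of the step: `C[B:6](C)[O:9][C:7](c1ccc(Cl)cc1)=[CH2:2].[CH2:1]=[O:8]>>C[B:6](C)[O:8][CH2:1][CH2:2][C:7](c1ccc(Cl)cc1)=[O:9]`. As drawn, from left to right, this step is an aldol addition of a boron enolate to an aldehyde over a ring of six in which boron passes from the enolate's oxygen to the aldehyde's. The left side holds two molecules. The enolate `[CH2:2]=[C:7]([O:9][B:6](C)C)c1ccc(Cl)cc1` has a carbon-carbon double bond between a terminal methylene carbon, C2, and C7. C7 bears a para-chlorophenyl group and the oxygen O9, and O9 is bonded to the boron atom B6, which carries two methyl groups. The aldehyde `[CH2:1]=[O:8]` is formaldehyde, with two hydrogens on C1 and a double bond between C1 and O8. The right side holds one molecule, the aryl ketone `C[B:6](C)[O:8][CH2:1][CH2:2][C:7](=[O:9])c1ccc(Cl)cc1`. Its carbonyl carbon is C7, its carbonyl oxygen is O9, and the para-chlorophenyl group is one substituent of C7. The other substituent of C7 is a chain of two methylene carbons, C2 and C1, ending in O8, and O8 is bonded to B6 with its two methyl groups. Two bonds are new on the product side: C2-C1 joins the methylene carbon of the enolate to the carbon of the aldehyde, and B6-O8 joins boron to the oxygen of the aldehyde. One bond is gone, O9-B6, between boron and the oxygen of the enolate. C7-O9 rises to a double bond. C2-C7 drops to a single bond, and O8-C1 drops to a single bond. The comparison is of electronic energies in the gas phase; the geometries come from B3LYP-D3(BJ)/def2-SVP and stay the same at both levels; reaction energies are differences between the separate, relaxed molecules of the two sides. At B3LYP/def2-SVP this step's reaction energy is -34.9 kcal/mol; at B3LYP-D3(BJ)/def2-SVP it is -37.1 kcal/mol; the shift is -2.2 kcal/mol. In this class, with 54 steps counted, shifts run from -7.0 kcal/mol to -2.9 kcal/mol in eight cases of ten, with a median of -5.6 kcal/mol; this step is among those counted and lies over that span. For a further step in this class, its reaction energy at B3LYP/def2-SVP less 5.6 kcal/mol stands for the one at B3LYP-D3(BJ)/def2-SVP, allowing 2.7 kcal/mol (how far that span reaches from its median); the margin is on the shift between the two levels alone, not on how accurate either level is. Worked on this step, -34.9 kcal/mol less 5.6 kcal/mol makes -40.5 kcal/mol; the calculation at B3LYP-D3(BJ)/def2-SVP has -37.1 kcal/mol, 3.4 kcal/mol away, outside the margin.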